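In `C[CH:8]=[N+:5]=[N-:9].COB(OC)[C:3]#[CH:7]>>COB(OC)[C:3]1=[CH:7][C@H:8](C)[N:5]=[N:9]1`, a methyl group and one hydrogen sit on the diazo carbon C8, and a dimethoxyboryl group sits on the alkyne carbon C3, whose neighbour C7 carries one hydrogen. The step drawn here, read from left to right, is a 1,3-dipolar cycloaddition of a diazo compound to an alkyne. The diazo compound `C[CH:8]=[N+:5]=[N-:9]` is diazoethane: C8 is doubly bonded to N5, which bears the formal positive charge, and N5 is doubly bonded to the end nitrogen N9, which bears the formal negative charge. The alkyne `[CH:7]#[C:3]B(OC)OC` has its triple bond between C7 and C3. Two bonds form: C8-C7 joins the two carbon ends, and N9-C3 joins the end nitrogen to the boron-bearing carbon. C8-N5 drops to a single bond, and C7-C3 is a double bond in the product. The product `COB(OC)[C:3]1=[CH:7][C@H:8](C)[N:5]=[N:9]1` holds a new ring of five atoms, free of formal charges, in which C8 is a stereocentre. Barriers from the complex of the two partners, in electronic energy, in the gas phase, on geometries optimised at B3LYP-D3(BJ)/def2-SVP. +0.5 kcal/mol: by so much this step's barrier moves from B3LYP-D3(BJ)/def2-SVP, 11.5 kcal/mol, to B3LYP-D3(BJ)/def2-TZVP, 12.0 kcal/mol. In its class the 54 steps computed alike have a median move of +0.7 kcal/mol; the middle eight tenths reach from 0.0 kcal/mol to +1.2 kcal/mol: this step lies inside that span. The barrier at B3LYP-D3(BJ)/def2-TZVP of a next step computed alike is estimated by its barrier at B3LYP-D3(BJ)/def2-SVP with the class's median added, give or take 0.7 kcal/mol: eight of ten or more of the counted steps lay inside. If nothing is added, this step's barrier at B3LYP-D3(BJ)/def2-SVP is 0.5 kcal/mol off the one at B3LYP-D3(BJ)/def2-TZVP; once the median is added the distance is 0.2 kcal/mol (the sum: 12.2 kcal/mol): within the allowance. The 54 steps counted include this step.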